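Which groups sit on the reacting atoms? The step as drawn is `C/[CH:3]=[CH:9]\O.N/[N:6]=[CH:1]/N>>C[C@H:3]1[C@@H:9](O)[N:6](N)[C@H:1]1N`. One molecule, `C/[CH:3]=[CH:9]\O`, has a carbon-carbon double bond between C3 and C9: C3 bears a methyl group and a hydrogen, and C9 bears a hydroxyl group and a hydrogen. The other, `N/[CH:1]=[N:6]/N`, has a carbon-nitrogen double bond between C1 and N6: C1 bears an amino group and a hydrogen, and N6 bears an amino group.

A class here gathers steps in which the same bonds change; in this step a carbon-carbon bond forms, a carbon-nitrogen bond forms, a carbon-carbon double bond becomes a single bond and a carbon-nitrogen double bond becomes a single bond; its fellow members are steps that start from two molecules, from a public data set, recomputed here. The sorting looks at the changing bonds and at which of them share an atom, at nothing beyond in the molecules; the members hold up to 10 non-hydrogen atoms.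

Which atoms of the two molecules are joined? Two new bonds link them. C3-C1 forms between the methyl-bearing carbon and the carbon of the other molecule. C9-N6 forms between the hydroxyl-bearing carbon and the nitrogen that carries the amino group.

What becomes of the two double bonds? C9-C3 drops to a single bond, and C1-N6 drops to a single bond.

What is new in the product? `C[C@H:3]1[C@@H:9](O)[N:6](N)[C@H:1]1N` contains a four-membered ring of three carbons and one nitrogen, closed through the two new bonds. C9 now bears oxygen and nitrogen, C1 bears two nitrogens, and N6 bears three bonds to nitrogen and carbon neighbours. C3, C9 and C1 are drawn as stereocentres.

In this class two molecules meet at the saddle point; its barriers here are measured from the separated molecules, at B3LYP-D3(BJ)/def2-SVP, on that level's own geometries and harmonic frequencies, each gas ideal at 1 atm, 298.15 K. A free energy of activation holds more than the electronic barrier: the changes in zero-point energy and thermal enthalpy, and the entropy change times minus the temperature. The electronic barrier of this step, 55.0 kcal/mol, becomes 68.3 kcal/mol in free energy: the correction amounts to +13.3 kcal/mol. The entropy term alone comes to +13.2 kcal/mol: at the saddle point two molecules move as one unit, and free motion has turned into vibration.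

Among 82 steps of this class the correction runs from +12.1 kcal/mol to +14.4 kcal/mol in four cases of five, with +13.4 kcal/mol as its median; the step told here lies inside that range. With 13.4 kcal/mol added, the electronic barrier met the barrier in free energy within 1.3 kcal/mol in at least four of five counted steps; the same serves for a further step of the class. Checked on this step itself: 68.4 kcal/mol from the rule, 68.3 kcal/mol from the calculation, a distance of 0.1 kcal/mol, inside the margin.

How often such an estimate holds was counted on some computed cases of the class; for further cases it may hold less often.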